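What does this molecule turn into, and which bonds are new once its ring has closed? Look at the groups in the drawing, `CCO[C:5](=[CH2:1])[N-:4][N+:9]#[C:6]c1ccccc1>>CCO[C:5]1=[N:4][N:9]=[C:6](c2ccccc2)[CH2:1]1`: a phenyl group sits on C6, an ethoxy group sits on C5, and C1 is a methylene end carrying two hydrogens. The step drawn here, read from left to right, is a 1,5-electrocyclisation of an N-vinyl nitrile imine. The reactant, `[CH2:1]=[C:5]([N-:4][N+:9]#[C:6]c1ccccc1)OCC`, is an open chain. Its methylene carbon C1 is double-bonded to C5, and C5 is singly bonded to N4, which bears a formal negative charge. N4 is bonded to N9, which bears a formal positive charge, and N9 is triply bonded to C6. The product, `CCO[C:5]1=[N:4][N:9]=[C:6](c2ccccc2)[CH2:1]1`, is a neutral five-membered ring with two neighbouring nitrogen atoms. The bond that forms is C6-C1, which joins the two ends of the chain and closes the ring. C6 has two neighbours in the reactant and three in the product: N9, C1 and a carbon of the phenyl group. No pair of atoms bonded in the reactant comes apart. C1-C5 drops to a single bond, and N4-C5 rises to a double bond. C6-N9, triple in the reactant, is a double bond in the product. The formal charges on N4 and N9 are gone. Electronic energies in the gas phase are used throughout; the two levels differ in how the energy is computed, not in the structures: the geometries are those of B3LYP-D3(BJ)/def2-SVP; reaction energies are differences between the reactant and the product, each at its lowest located minimum. This step's reaction energy reads -50.4 kcal/mol at M06-2X/def2-TZVP and -56.5 kcal/mol at ωB97M-V/def2-TZVP, a shift of -6.1 kcal/mol. Within the class, over 133 counted steps, the same change of level shifts the reaction energy by -5.8 kcal/mol in the median, by -6.5 kcal/mol to -5.1 kcal/mol in eight of ten; this step, one of those counted, lies inside that span. With a further step of this class in hand, the estimate of the reaction energy at ωB97M-V/def2-TZVP is the value at M06-2X/def2-TZVP less 5.8 kcal/mol, allowing 0.7 kcal/mol (how far that span reaches from its median); that margin is on the change of level alone. For this step the rule yields -50.4 kcal/mol less 5.8 kcal/mol, that is -56.2 kcal/mol, where ωB97M-V/def2-TZVP gives -56.5 kcal/mol, 0.3 kcal/mol away, inside the margin.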